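We start with the ring of six atoms in which the bonds change, and we write the whole step out: `Br/[CH:4]=[CH:8]/[CH:1]=[CH2:6].CO[C:2]1=[CH:3]CCC1=O>>CO[C@@:2]12C(=O)CC[C@@H:3]1[CH2:6][CH:1]=[CH:8][C@@H:4]2Br`. Walking round that ring, we pass C6, C1, C8, C4, C2 and C3. The chain with the bromine brings four of these atoms, and the bromine stands on C4. The other molecule, a ring ketone, brings C2, which carries the methoxy group and stands beside the carbonyl carbon, and it brings C3.

Now we compare the two sides of the drawing. C6-C3 forms and C4-C2 forms, so two new bonds close the ring. C6-C1 drops to a single bond, C8-C4 drops to a single bond, C3-C2 drops to a single bond, and C1-C8 rises to a double bond. As drawn, from left to right, this step is a Diels-Alder reaction. The transition state has the endo shape.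

Three questions go on the board. How high is the barrier at this one saddle point? From where do we count it? And what happens to the number when we keep the structures and change the level?

For all that comes, the level is ωB97M-V/def2-TZVP//B3LYP-D3(BJ)/def2-SVP in the gas phase, the energies are given in electronic energy and a barrier is counted from the separated molecules, unless something else is named. The climb to the saddle point comes out as a 19.2 kcal/mol barrier in electronic energy above the separated molecules at ωB97M-V/def2-TZVP//B3LYP-D3(BJ)/def2-SVP in the gas phase.

The two molecules also form a complex at the reactant end of the path, and that minimum is a starting point of its own. From the complex, the same saddle point carries a 20.5 kcal/mol barrier in electronic energy above the complex of the two partners at ωB97M-V/def2-TZVP//B3LYP-D3(BJ)/def2-SVP in the gas phase.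

We now have one saddle point with two numbers, one for each zero. We can put the same question to the level on which the geometries were optimised. There, counted from the complex of the two partners the barrier in electronic energy at B3LYP-D3(BJ)/def2-SVP in the gas phase is 4.7 kcal/mol higher than counted from the separated molecules. Keep basis-set superposition in mind: with a double-zeta basis, partners that sit close use each other's basis functions, so the complex and the saddle point both come out a few kcal/mol too low relative to the separated molecules.

Now we leave the zero alone and turn to the level. The structures stay fixed, and only the method for the energy changes. One set of structures, the saddle point and the minima on both sides as optimised at B3LYP-D3(BJ)/def2-SVP, gives a barrier in electronic energy above the separated molecules in the gas phase of 9.3 kcal/mol at B3LYP-D3(BJ)/def2-SVP, 9.6 kcal/mol at B3LYP-D3(BJ)/6-31G(d), 13.7 kcal/mol at M06-2X/6-31G(d), 13.0 kcal/mol at PBE0-D3(BJ)/def2-TZVP and 19.2 kcal/mol at ωB97M-V/def2-TZVP.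

We can hold three of these, one at a time, against the level of the geometries. For the first, set against B3LYP-D3(BJ)/def2-SVP, B3LYP-D3(BJ)/6-31G(d)//B3LYP-D3(BJ)/def2-SVP moves the barrier, counted from the separated molecules, by 0.3 kcal/mol: the two values count as about the same; both barriers are in electronic energy in the gas phase. Next, set against B3LYP-D3(BJ)/def2-SVP, M06-2X/6-31G(d)//B3LYP-D3(BJ)/def2-SVP raises the barrier, counted from the separated molecules, by 4.4 kcal/mol; both barriers are in electronic energy in the gas phase. Then, set against B3LYP-D3(BJ)/def2-SVP, PBE0-D3(BJ)/def2-TZVP//B3LYP-D3(BJ)/def2-SVP raises the barrier, counted from the separated molecules, by 3.7 kcal/mol; both barriers are in electronic energy in the gas phase.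

Where does the step lead, once the ring is closed?

The step ends with a reaction energy that comes to -35.6 kcal/mol in electronic energy between the minima at the two ends of the path at ωB97M-V/def2-TZVP//B3LYP-D3(BJ)/def2-SVP in the gas phase. It also has a reaction energy that comes to -31.6 kcal/mol in electronic energy between the minima at the two ends of the path at B3LYP-D3(BJ)/def2-SVP in the gas phase.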